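The question is how high the barrier of the step `Fc1cccc(-[c:9]2[cH:10][cH:4][c:2]([O:6][CH2:8][CH:5]=[CH2:12])[cH:7][cH:1]2)c1>>Fc1cccc([C:9]2=[CH:10][C@H:4]([CH2:12][CH:5]=[CH2:8])[C:2](=[O:6])[CH:7]=[CH:1]2)c1` stands at each level of theory on hand, for one saddle point.

C4-C12 has to form and O6-C8 has to break. O6 carries the allyl chain through C8, and that chain ends in C12, the methylene end of the double bond C5-C12. C4 is a ring carbon next to C2, and C2 bears O6. The chain therefore loses its hold on oxygen at one end and gains a hold on the ring at the other. The atoms O6 and C2 stay joined, as do C5 and C12. C2-O6 rises to a double bond, C8-C5 rises to a double bond, and C5-C12 drops to a single bond. Inside the six-membered ring, C4-C2 and C4-C10 each drop to a single bond, and C10-C9 and C1-C7 each rise to a double bond. That ring stays closed in the product, where C2 is a ketone carbon and C4 bears a hydrogen and the allyl chain. The fluorinated ring on C9 takes part in none of these changes.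

The step drawn here, read from left to right, is a Claisen-type [3,3]-sigmatropic rearrangement of an allyl vinyl or allyl aryl ether, sulfide or amine.

The saddle point and the minima on both sides were optimised at B3LYP-D3(BJ)/def2-SVP in the gas phase. At the saddle point, six of the labelled atoms form a ring in a chair shape, and a bond that changes lies outside that ring. B3LYP/def2-SVP and PBE0-D3(BJ)/def2-SVP enter as single points on those geometries.

Two things stay open. How high is the barrier at the level of the optimisation? And what do the two single-point levels give for the barrier and for the reaction energy?

Energies are given in electronic energy at B3LYP-D3(BJ)/def2-SVP in the gas phase, unless something else is named, and a barrier is counted from the reactant at its lowest located minimum.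

The climb comes out as a 34.6 kcal/mol barrier in electronic energy above the reactant at its lowest located minimum at B3LYP-D3(BJ)/def2-SVP in the gas phase. For the two sides of the step, the calculation gives a reaction energy of 11.4 kcal/mol in electronic energy between the separate, relaxed molecules of the two sides at B3LYP-D3(BJ)/def2-SVP in the gas phase.

Now the single point at B3LYP/def2-SVP. The saddle point here carries a 38.0 kcal/mol barrier in electronic energy above the reactant at its lowest located minimum at B3LYP/def2-SVP//B3LYP-D3(BJ)/def2-SVP in the gas phase. The two sides of the step stand apart by a reaction energy of 12.7 kcal/mol in electronic energy between the separate, relaxed molecules of the two sides at B3LYP/def2-SVP//B3LYP-D3(BJ)/def2-SVP in the gas phase. Going from B3LYP-D3(BJ)/def2-SVP to B3LYP/def2-SVP//B3LYP-D3(BJ)/def2-SVP, in electronic energy in the gas phase, raises the barrier, counted from the reactant at its lowest located minimum, by 3.4 kcal/mol.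

The remaining level is PBE0-D3(BJ)/def2-SVP. Here the climb amounts to a 37.9 kcal/mol barrier in electronic energy above the reactant at its lowest located minimum at PBE0-D3(BJ)/def2-SVP//B3LYP-D3(BJ)/def2-SVP in the gas phase. The step as a whole comes with a reaction energy of 11.2 kcal/mol in electronic energy between the separate, relaxed molecules of the two sides at PBE0-D3(BJ)/def2-SVP//B3LYP-D3(BJ)/def2-SVP in the gas phase. Going from B3LYP-D3(BJ)/def2-SVP to PBE0-D3(BJ)/def2-SVP//B3LYP-D3(BJ)/def2-SVP, in electronic energy in the gas phase, raises the barrier, counted from the reactant at its lowest located minimum, by 3.3 kcal/mol.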